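On the azide `COC(=O)[N:8]=[N+:1]=[N-:6]`, N8 carries the ester group, N1 stands in the middle of the nitrogen chain and N6 is the bare terminal nitrogen. On the other molecule, `CCO[CH:4]=[C:2](C)C`, C4 carries the ethoxy oxygen and one hydrogen, C2 carries two methyl groups, and a double bond joins the two carbons.

Which atoms can join? Each end of the nitrogen chain can take either carbon, and a ring of five atoms closes either way. On the path named methyl-bearing carbon at terminal nitrogen, `COC(=O)[N:8]=[N+:1]=[N-:6].CCO[CH:4]=[C:2](C)C>>CCO[C@@H:4]1[N:8](C(=O)OC)[N:1]=[N:6][C:2]1(C)C`, N8-C4 forms and N6-C2 forms. On the path named methyl-bearing carbon at substituted nitrogen, `COC(=O)[N:8]=[N+:1]=[N-:6].CCO[CH:4]=[C:2](C)C>>CCO[C@H:4]1[N:6]=[N:1][N:8](C(=O)OC)[C:2]1(C)C`, N8-C2 forms and N6-C4 forms. On both, C4-C2 drops to a single bond, and so does N8-N1.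

Which pairing would one pick from the structures alone? The forecaster reasoned that the ethoxy oxygen would push density onto C2. It reasoned that C2 would be the nucleophilic end and C4 the electrophilic end. It thought that N6 would be the most electrophilic site of the azide. It thought that N8 would be the end better suited to the cationic character at C4. The forecaster argued that C2 with N6 and C4 with N8 would be the electronic match. It judged that C2 and its two methyl groups would sit badly on N8 and its ester group. The forecaster expected that the path with the methyl-bearing carbon at terminal nitrogen would have the lower barrier. It judged that the electronic and spatial effects would reinforce each other and that the gap would be clear.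

Unless something else is named, barriers are counted from the separated molecules and given in electronic energy, in the gas phase, at ωB97M-V/def2-TZVP//B3LYP-D3(BJ)/def2-SVP. The order of the two barriers: the blind forecast that the methyl-bearing carbon at terminal nitrogen path would have the lower barrier holds: the barrier in electronic energy above the separated molecules at ωB97M-V/def2-TZVP//B3LYP-D3(BJ)/def2-SVP in the gas phase on the methyl-bearing carbon at substituted nitrogen path, 21.8 kcal/mol, is higher than that on the methyl-bearing carbon at terminal nitrogen path, 15.6 kcal/mol. The blind forecast of 3.5 kcal/mol for the gap by which the methyl-bearing carbon at terminal nitrogen path would lie below the other, both barriers taken in electronic energy above the separated molecules at ωB97M-V/def2-TZVP//B3LYP-D3(BJ)/def2-SVP in the gas phase, came out 2.7 kcal/mol too small.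

What do the two saddle points look like? At the transition state of either path the reacting atoms form a ring of five atoms. The bond orders are of Wiberg's kind, in the IAO basis, at B3LYP-D3(BJ)/def2-SVP. In the optimised structure of the first path, N8-C4 at the transition state of the methyl-bearing carbon at terminal nitrogen path, 2.37 Å, is longer than N6-C2, 2.05 Å. Going by the bond orders, at the transition state of the methyl-bearing carbon at terminal nitrogen path, N8-C4 is less advanced than N6-C2.

What of the rival saddle point? In its geometry, N8-C2 at the transition state of the methyl-bearing carbon at substituted nitrogen path, 2.21 Å, and N6-C4, 2.19 Å, are about the same.

With both saddle points in view, the two barriers can be set side by side. In the calculation, the barrier in electronic energy above the separated molecules at ωB97M-V/def2-TZVP//B3LYP-D3(BJ)/def2-SVP in the gas phase of the methyl-bearing carbon at substituted nitrogen path lies 6.2 kcal/mol above that of the methyl-bearing carbon at terminal nitrogen path. Of the two, the methyl-bearing carbon at terminal nitrogen path is favoured over the methyl-bearing carbon at substituted nitrogen path, of the paths computed.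

How far has each path come at its saddle point? The transition state is early in both paths. Counting the new bonds, the mean share of their change in bond order that the two forming bonds have made at the transition state of the methyl-bearing carbon at terminal nitrogen path, 32%, and that at the transition state of the methyl-bearing carbon at substituted nitrogen path, 31%, are about the same.

How evenly do the two new bonds share the change on each path? Here the calculation has a measure of its own: the synchronicity at the transition state of the methyl-bearing carbon at substituted nitrogen path, 0.89, is larger than that at the transition state of the methyl-bearing carbon at terminal nitrogen path, 0.66.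

What do the two ring products come to, measured against the starting molecules? The reaction energy in electronic energy between the separate, relaxed molecules of the two sides at ωB97M-V/def2-TZVP//B3LYP-D3(BJ)/def2-SVP in the gas phase on the methyl-bearing carbon at terminal nitrogen path, -35.5 kcal/mol, is lower than that on the methyl-bearing carbon at substituted nitrogen path, -33.1 kcal/mol.

How far does the gap between the barriers hang on the method? The barrier in electronic energy above the separated molecules at B3LYP-D3(BJ)/def2-SVP in the gas phase on the methyl-bearing carbon at substituted nitrogen path, 13.3 kcal/mol, is higher than that on the methyl-bearing carbon at terminal nitrogen path, 7.6 kcal/mol.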